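`N#C[C@H:2]1C[C@H]2C[N:1]21`

A cyano group and one hydrogen, H2, sit on C2, and C2 is bonded directly to the ring nitrogen N1 in the reaction `N#C[C@H:2]1C[C@H]2C[N:1]21>>N#C[C-:2]1C[C@H]2C[NH+:1]21`. A hydrogen-nitrogen bond forms and a carbon-hydrogen bond breaks: this pattern the step shares with the other members of its class, steps that start from one molecule, all from two public data sets, all recomputed at one level. For the class it counts which bonds change and which of them share an atom, nothing else in the molecule; no member has more than 9 non-hydrogen atoms. The reactant is a bicyclic amine with five ring atoms: N1, C2, the methylene carbon beside C2, a methine carbon and a second methylene carbon. N1 is a tertiary nitrogen, bonded to C2, the methine carbon and the second methylene carbon, and it carries no hydrogen. A three-membered ring holds N1, the methine carbon and the second methylene carbon; a four-membered ring holds N1, C2, the methylene carbon beside C2 and the methine carbon. The two rings share the bond between N1 and the methine carbon. The cyano group is the sole substituent on this skeleton, and C2 and the methine carbon are drawn as stereocentres. H2 leaves C2 and binds to N1, the direct neighbour of C2: C2-H2 breaks and N1-H2 forms. In the product, N1 now bears the former H2 and a formal positive charge, and C2, still bonded to the cyano group, bears a formal negative charge. The two barriers are taken from the minimum at the reactant end of the path; one level serves throughout, B3LYP-D3(BJ)/def2-SVP in the gas phase, for geometries and harmonic frequencies too; in this class one molecule passes through the saddle point. A barrier with zero-point energy is the electronic barrier plus the change in the energy that vibrations retain at absolute zero. This step's barrier goes from 73.9 kcal/mol in electronic energy to 70.0 kcal/mol with zero-point energy: by -3.9 kcal/mol. -3.7 kcal/mol is the median correction over 197 of the class's steps, and -4.3 kcal/mol to -3.2 kcal/mol holds four in five of them; the step told here lies inside that range. On a further step of the class take 3.7 kcal/mol off the electronic barrier and keep a margin of 0.6 kcal/mol: that held in at least four of five counted steps. 73.9 kcal/mol less 3.7 kcal/mol leaves 70.2 kcal/mol; computed: 70.0 kcal/mol; the gap, 0.2 kcal/mol, lies inside the margin.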